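`C[C:5]#[N+:2][CH2-:8].C[C:9]#[C:7]c1ccc(C#N)cc1`

Bonds to make here are C5-C9 and C8-C7, in `C[C:5]#[N+:2][CH2-:8].C[C:9]#[C:7]c1ccc(C#N)cc1>>C[C:5]1=[N:2][CH2:8][C:7](c2ccc(C#N)cc2)=[C:9]1C`. The step drawn here, read from left to right, is a 1,3-dipolar cycloaddition of a nitrile ylide to an alkyne. Bonds to break: none outright. The ylide is a chain of four heavy atoms: a methyl group on C5, C5 triple-bonded to N2, and N2 singly bonded to C8. N2 carries the formal plus charge and C8, a methylene end with two hydrogens, the formal minus charge. C5 bears no hydrogen. The alkyne is unsymmetrical: C9 bears a methyl group, and C7 bears a benzene ring with a cyano group para to the alkyne. C9-C7, the triple bond of the alkyne, drops to a double bond. The regiochemistry as drawn pairs the methyl-bearing alkyne carbon with C5 and the aryl-bearing alkyne carbon with C8, which places the two methyl groups on neighbouring ring carbons. What is new in the product is a five-membered ring of C5, N2, C8, C7 and C9, now free of formal charges, with a carbon-nitrogen double bond from C5 to N2. C7 now bears the aryl ring in that ring, and C8 stands as a ring methylene between N2 and C7. Electronic energies in the gas phase, barriers from the complex of the two partners; both levels on geometries from B3LYP-D3(BJ)/def2-SVP. +0.3 kcal/mol: by so much this step's barrier moves from M06-2X/def2-TZVP, 12.7 kcal/mol, to ωB97M-V/def2-TZVP, 13.0 kcal/mol. In its class, 42 steps computed alike, the same change comes to -0.2 kcal/mol in the median and to between -0.5 kcal/mol and +0.3 kcal/mol in eight of ten: this step lies at the upper edge of that span. In the median the class hardly moves, by -0.2 kcal/mol: what matters is the allowance; what carries over to a next step computed alike is the barrier at M06-2X/def2-TZVP plus the class's median, with an allowance of 0.5 kcal/mol, as an estimate of the barrier at ωB97M-V/def2-TZVP: in the class itself that held for eight of ten or more of the steps. This step itself: 12.7 kcal/mol at M06-2X/def2-TZVP against 13.0 kcal/mol at ωB97M-V/def2-TZVP, 0.3 kcal/mol apart; with the median added 12.5 kcal/mol, 0.5 kcal/mol apart: within the allowance; here the barrier at M06-2X/def2-TZVP taken as it is lies nearer than the sum. This step is one of the 42 steps counted.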